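The step `COC[N:7]=[N+:8]=[N-:6].CN(C)[C:2]#[C:5]C>>COC[n:7]1[n:8][n:6][c:2](N(C)C)[c:5]1C` has to make two new bonds, N7-C5 and N6-C2, and the drawing shows none that has to break. As drawn, from left to right, this step is a 1,3-dipolar cycloaddition of an azide to an alkyne. N7 is the azide nitrogen that carries the methoxymethyl group, N6 is the terminal nitrogen, and N8 stands between them. In `C[C:5]#[C:2]N(C)C` the triple bond C5-C2 has a methyl group on C5 and a dimethylamino group on C2. N7 therefore bonds to the carbon with the methyl group, and N6 to the carbon with the dimethylamino group. The product `COCn1nnc(N(C)C)c1C` is a five-membered ring of three adjacent nitrogen atoms and two carbon atoms. A saddle point stands on the way to this ring. How high is it? Does one number describe it, or does the figure shift with the kind of energy quoted? Which way does each term move it?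

Throughout, energies are given in electronic energy at ωB97M-V/def2-TZVP//B3LYP-D3(BJ)/def2-SVP in the gas phase and a barrier is counted from the complex of the two partners, unless something else is named. The calculation finds a 28.4 kcal/mol barrier above the complex of the two partners, in electronic energy at ωB97M-V/def2-TZVP//B3LYP-D3(BJ)/def2-SVP in the gas phase. This bare electronic figure is the starting point for the other kinds of energy.

What does zero-point energy do to it? The step now has a 28.3 kcal/mol barrier above the complex of the two partners, in electronic energy with zero-point energy at ωB97M-V/def2-TZVP//B3LYP-D3(BJ)/def2-SVP in the gas phase. Going from electronic energy to electronic energy with zero-point energy at B3LYP-D3(BJ)/def2-SVP in the gas phase moves the barrier, counted from the complex of the two partners, by 0.1 kcal/mol: the two values count as about the same. Enthalpy is the next kind on the way, and the step shows a 27.2 kcal/mol barrier above the complex of the two partners, in enthalpy at ωB97M-V/def2-TZVP//B3LYP-D3(BJ)/def2-SVP in the gas phase. Going from electronic energy to enthalpy at B3LYP-D3(BJ)/def2-SVP in the gas phase lowers the barrier, counted from the complex of the two partners, by 1.2 kcal/mol.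

The free energy of activation is the difference in Gibbs free energy between the saddle point and the starting minimum, the quantity that enters the rate of a step. In harmonic form it comes to a 30.8 kcal/mol barrier above the complex of the two partners, in free energy (harmonic, 1 atm) at ωB97M-V/def2-TZVP//B3LYP-D3(BJ)/def2-SVP in the gas phase. Going from electronic energy to free energy (harmonic, 1 atm) at B3LYP-D3(BJ)/def2-SVP in the gas phase raises the barrier, counted from the complex of the two partners, by 2.4 kcal/mol. The low modes can be treated separately, and the step then has a 29.8 kcal/mol barrier above the complex of the two partners, in free energy (low modes after Grimme, 1 atm) at ωB97M-V/def2-TZVP//B3LYP-D3(BJ)/def2-SVP in the gas phase. Going from electronic energy to free energy (low modes after Grimme, 1 atm) at B3LYP-D3(BJ)/def2-SVP in the gas phase raises the barrier, counted from the complex of the two partners, by 1.4 kcal/mol.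

The last setting is the standard state. For the harmonic treatment, the molar standard state gives a 30.8 kcal/mol barrier above the complex of the two partners, in free energy (harmonic, 1 M) at ωB97M-V/def2-TZVP//B3LYP-D3(BJ)/def2-SVP in the gas phase. With the low modes treated separately, the same standard state gives a 29.8 kcal/mol barrier above the complex of the two partners, in free energy (low modes after Grimme, 1 M) at ωB97M-V/def2-TZVP//B3LYP-D3(BJ)/def2-SVP in the gas phase.

What remains is where the step leads, once the ring has closed. The path shows a reaction energy of -69.2 kcal/mol between the minima at the two ends of the path, in electronic energy at ωB97M-V/def2-TZVP//B3LYP-D3(BJ)/def2-SVP in the gas phase. The step has a reaction energy of -65.6 kcal/mol between the minima at the two ends of the path, in electronic energy at B3LYP-D3(BJ)/def2-SVP in the gas phase.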